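`O=C[C:8](/[CH:1]=[CH:6]/COC[CH:4]=[CH2:7])=[CH2:9]`

Look at what sits on the reacting atoms. C8 carries an aldehyde group and is double-bonded to the terminal methylene carbon C9. C8 is also joined to C1, which is double-bonded to C6. From C6 a methylene, an oxygen and a second methylene lead to C4, and C4 is double-bonded to the terminal carbon C7. Here is the step as drawn: `O=C[C:8](/[CH:1]=[CH:6]/COC[CH:4]=[CH2:7])=[CH2:9]>>O=C[C:8]1=[CH:1][C@H:6]2COC[C@@H:4]2[CH2:7][CH2:9]1`. Which bonds must form? Two do, C6-C4 and C9-C7. C1-C8 rises to a double bond, while C6-C1, C8-C9 and C4-C7 each drop to a single bond. The product has a six-membered carbon ring fused to a five-membered ring that holds the oxygen. The step drawn here, read from left to right, is an intramolecular Diels-Alder reaction.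

What should this cost you? The forecaster judged the electronic match between the aldehyde-bearing diene and the plain terminal alkene to be modest. It reasoned that the tether would supply most of the help. It expected a cost for bringing the diene to s-cis and for folding the tether. The barrier should then be typical of an unactivated tethered case, it reasoned. And the energy released? The forecaster reasoned that swapping two pi bonds for two new single bonds should release a great deal. It expected the new bicyclic framework to give some of that back, and it mistakenly thought the substituted alkene of the product would be less stabilised than a simple one, when substitution and conjugation with the aldehyde in fact stabilise it.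

Now fix the convention: unless something else is named, an energy here is an electronic energy at ωB97M-V/def2-TZVP on geometries from B3LYP-D3(BJ)/def2-SVP in the gas phase and a barrier is counted from the reactant at its lowest located minimum. So how high is the barrier? The calculation gives a 24.4 kcal/mol barrier in electronic energy above the reactant at its lowest located minimum at ωB97M-V/def2-TZVP//B3LYP-D3(BJ)/def2-SVP in the gas phase. The blind forecast of 25.0 kcal/mol for the barrier in electronic energy above the reactant at its lowest located minimum at ωB97M-V/def2-TZVP//B3LYP-D3(BJ)/def2-SVP in the gas phase proved 0.6 kcal/mol too high, which counts as a hit.

That is only one kind of energy, so go on to the next. Count in the zero-point energy and you reach a 25.1 kcal/mol barrier in electronic energy with zero-point energy above the reactant at its lowest located minimum at ωB97M-V/def2-TZVP//B3LYP-D3(BJ)/def2-SVP in the gas phase. What is the enthalpy of activation? It is the climb from reactant to saddle point once zero-point energy, thermal energy and the pressure-volume term are counted in. For this saddle point you get a 23.8 kcal/mol barrier in enthalpy above the reactant at its lowest located minimum at ωB97M-V/def2-TZVP//B3LYP-D3(BJ)/def2-SVP in the gas phase. Turn to free energy and you find a 28.0 kcal/mol barrier in free energy (harmonic, 1 atm) above the reactant at its lowest located minimum at ωB97M-V/def2-TZVP//B3LYP-D3(BJ)/def2-SVP in the gas phase. Treat the low modes after Grimme and you have a 27.0 kcal/mol barrier in free energy (low modes after Grimme, 1 atm) above the reactant at its lowest located minimum at ωB97M-V/def2-TZVP//B3LYP-D3(BJ)/def2-SVP in the gas phase. Change the standard state and the harmonic treatment stands at a 28.0 kcal/mol barrier in free energy (harmonic, 1 M) above the reactant at its lowest located minimum at ωB97M-V/def2-TZVP//B3LYP-D3(BJ)/def2-SVP in the gas phase. The Grimme treatment in that state stands at a 27.0 kcal/mol barrier in free energy (low modes after Grimme, 1 M) above the reactant at its lowest located minimum at ωB97M-V/def2-TZVP//B3LYP-D3(BJ)/def2-SVP in the gas phase.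

Where does the step lead? The path shows a reaction energy that comes to -42.4 kcal/mol in electronic energy between the minima at the two ends of the path at B3LYP-D3(BJ)/def2-SVP in the gas phase. The step comes with a reaction energy that comes to -45.1 kcal/mol in electronic energy between the minima at the two ends of the path at ωB97M-V/def2-TZVP//B3LYP-D3(BJ)/def2-SVP in the gas phase. The calculation also reaches a reaction energy that comes to -39.8 kcal/mol in electronic energy between the reactant and the product, each at its lowest located minimum at ωB97M-V/def2-TZVP//B3LYP-D3(BJ)/def2-SVP in the gas phase. The blind forecast of -38.0 kcal/mol for the reaction energy in electronic energy between the reactant and the product, each at its lowest located minimum at ωB97M-V/def2-TZVP//B3LYP-D3(BJ)/def2-SVP in the gas phase proved 1.8 kcal/mol too high, which counts as a hit.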